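Let us put on the board what the forecaster could see, and what not. It had the two drawn structures, the list of bonds that change, the method and the medium. It had no number from the calculation.

The reactant is `C[C:5]1=[C:7](N)[CH:2](C)[C:8]1(C)N`, a four-membered carbon ring. C5 and C7 share the ring double bond; C5 bears a methyl group and C7 an amino group. C2 bears a hydrogen and a methyl group, and C8 bears a methyl group and an amino group. The product is `C[C:5](=[C:8](\C)N)/[C:7](N)=[CH:2]\C`, an open chain. Between the two drawings C8-C2 breaks. C7-C2 rises to a double bond, C7-C5 drops to a single bond, and C5-C8 rises to a double bond. The four reacting atoms are the four ring atoms, and no new bond appears.

Now the forecaster's reasoning. The forecaster pictured an electrocyclic opening of the ring, with the two carbons of the breaking bond rotating in the same sense. It reasoned that the amino group on C8 would be a strong lone-pair donor toward the developing pi system. That donation was expected to ease the cleavage. The forecaster concluded that the barrier should lie under that of an unsubstituted ring of this kind. It also expected the opening to release energy, from the relief of the small ring and from the conjugation of the open chain. The forecaster argued that the donor on the breaking carbon would shift the transition state toward the reactant side. The breaking bond should then be stretched only moderately beyond a normal single bond, and the forecaster guessed an early transition state.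

We turn to the saddle point itself, and we need to say what our measures mean: the bond orders are of Wiberg's kind, in the IAO basis and the charges are IAO charges, at B3LYP-D3(BJ)/def2-SVP on the data set's geometries. The calculation gives C8-C2 at 2.31 Å at the transition state and C8-C2 with a bond order of 0.46. On its share of the change: C8-C2 has made 53% of its change in bond order. Around the rest of the ring the calculation gives C7-C2 with a bond order of 1.25, C7-C5 with a bond order of 1.47 and C5-C8 with a bond order of 1.21. On the two carbons of the breaking bond it puts a charge of -0.25 e on C2 and a charge of 0.17 e on C8.

Next we ask how high the saddle point stands, and for that we fix a convention: barriers are counted from the reactant as the data set optimised it on its own; unless something else is named they are given in electronic energy, in the gas phase, at B3LYP-D3/TZVP. The RGD1 data set gives the energies, at B3LYP-D3/TZVP; ours, on the set's geometries, are the bond orders and charges, at B3LYP-D3(BJ)/def2-SVP; the set assigned the saddle point to this reaction with a trained classifier, and it reports no path followed from it at a DFT level. The data set lists this step in the opposite direction: the side told here as the reactant is the one that it lists as the product, and the barrier told here is counted from the data set's own energies of the saddle point and of that side.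

For the ring opening the calculation gives a 34.4 kcal/mol barrier in electronic energy at B3LYP-D3/TZVP in the gas phase (above the reactant as the data set optimised it on its own). Between the ring and the open chain it gives a -11.9 kcal/mol reaction energy in electronic energy at B3LYP-D3/TZVP in the gas phase (between the molecules of the two sides, each as the data set optimised it on its own). For the way back, closing the chain to the ring, it gives a reverse barrier of 46.3 kcal/mol in electronic energy at B3LYP-D3/TZVP in the gas phase (above the product as the data set optimised it on its own).

That leaves the three items to set side by side, one at a time. On the barrier: the blind forecast of 27.0 kcal/mol for the barrier in electronic energy at B3LYP-D3/TZVP in the gas phase (above the reactant as the data set optimised it on its own) came out 7.4 kcal/mol too low. On the length of the breaking bond: the blind forecast of 2.10 Å for C8-C2 at the transition state came out 0.21 Å too short. On the position of the transition state: the blind forecast that the transition state would be early does not hold: the saddle point is central.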